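`C[C:3](=[O:1])[C:8](c1cccnc1)=[C:2]=[O:9].C[CH:7]=[O:10]`

Student: What happens to this ketene's addition to acetaldehyde when the group on C8 is swapped?

Tutor: Let us go slowly and begin with the drawing. Here is the 3-pyridyl member: `C[C:3](=[O:1])[C:8](c1cccnc1)=[C:2]=[O:9].C[CH:7]=[O:10]>>C[C:3]1=[C:8](c2cccnc2)[C:2](=[O:9])[O:10][C@@H:7](C)[O:1]1`. C8 carries the group that we vary, and it is bonded to two other atoms of the chain. One is the ketene carbon C2, which bears O9. The other is the acetyl carbon C3, which bears O1 and a methyl group. The second member has the ketene `C[C:3](=[O:1])[C:8](=[C:2]=[O:9])C1OCCO1`, with a 1,3-dioxolan-2-yl group on C8, and it meets the same aldehyde. Two bonds form, O1-C7 and C2-O10, and neither of them touches C8. The varied group therefore stands next to C2, an atom that gains a bond. In the drawn product, C3-C8 rises to a double bond and O1-C3, C2-C8 and C7-O10 each drop to a single bond.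

Before any number, think about C8 as the forecaster did. The forecaster reasoned that negative charge would gather on C8 as O10 approached C2. It reasoned that the group on C8 would govern the barrier through its tolerance of that charge. It expected the 3-pyridyl ring to spread the charge by conjugation with C8. It expected the saturated 1,3-dioxolan-2-yl group to offer no pi system for that charge. The forecaster concluded that the 3-pyridyl member should have the lower barrier. It judged that conjugation in the reactant ketene would offset part of the gain and that the gap would stay limited.

What follows is electronic energy at ωB97M-V/def2-TZVP on geometries from B3LYP-D3(BJ)/def2-SVP in the gas phase wherever nothing else is named, with each barrier counted from the separated molecules. The blind forecast that the 3-pyridyl member would have the lower barrier holds: the barrier in electronic energy above the separated molecules at ωB97M-V/def2-TZVP//B3LYP-D3(BJ)/def2-SVP in the gas phase for the 3-pyridyl member, 5.5 kcal/mol, is lower than that for the 1,3-dioxolan-2-yl member, 6.8 kcal/mol. On the size of the gap, the blind forecast of 2.0 kcal/mol for the gap by which the 3-pyridyl member would lie below the other, both barriers taken in electronic energy above the separated molecules at ωB97M-V/def2-TZVP//B3LYP-D3(BJ)/def2-SVP in the gas phase, came out 0.7 kcal/mol too large, which counts as a hit.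

With the group on C8 as the one difference, the calculation has it that the barrier in electronic energy above the separated molecules at ωB97M-V/def2-TZVP//B3LYP-D3(BJ)/def2-SVP in the gas phase of the 3-pyridyl member lies 1.3 kcal/mol below that of the 1,3-dioxolan-2-yl member. Now take the two barriers at the level used for the geometries: the barrier in electronic energy above the separated molecules at B3LYP-D3(BJ)/def2-SVP in the gas phase for the 1,3-dioxolan-2-yl member, 1.3 kcal/mol, and that for the 3-pyridyl member, 1.6 kcal/mol, are about the same.

Next, the transition states, one bond at a time. Start with C2-O10, whose carbon is bonded to C8. In the optimised structures, C2-O10 at the transition state of the 1,3-dioxolan-2-yl member, 2.04 Å, is shorter than that bond at the transition state of the 3-pyridyl member, 2.08 Å. To say how far a bond has come, we need a measure: bond orders are Wiberg bond orders in the IAO basis, at B3LYP-D3(BJ)/def2-SVP. On that measure, the share of its change in bond order that C2-O10 has made at the transition state of the 1,3-dioxolan-2-yl member, 24%, and that at the transition state of the 3-pyridyl member, 21%, are about the same.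

Then turn to O1-C7, where O1 is the oxygen on C3. Here O1-C7 at the transition state of the 3-pyridyl member, 2.24 Å, is longer than that bond at the transition state of the 1,3-dioxolan-2-yl member, 2.14 Å. Its progress comes next: the share of its change in bond order that O1-C7 has made at the transition state of the 3-pyridyl member, 14%, is smaller than that at the transition state of the 1,3-dioxolan-2-yl member, 20%.

Now set the two bonds beside each other inside each member: O1-C7 at the transition state of the 3-pyridyl member, 2.24 Å, is longer than C2-O10, 2.08 Å, while C2-O10 at the transition state of the 1,3-dioxolan-2-yl member, 2.04 Å, is shorter than O1-C7, 2.14 Å. The transition state is early in both members.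

The step ends in the ring, here `CC1=C(c2cccnc2)C(=O)O[C@@H](C)O1`. For the whole step, the reaction energy in electronic energy between the separate, relaxed molecules of the two sides at ωB97M-V/def2-TZVP//B3LYP-D3(BJ)/def2-SVP in the gas phase for the 1,3-dioxolan-2-yl member, -33.3 kcal/mol, is higher than that for the 3-pyridyl member, -35.4 kcal/mol.

Does a distance at the transition state go with the barrier in this pair?

In this pair the lower barrier in electronic energy above the separated molecules at ωB97M-V/def2-TZVP//B3LYP-D3(BJ)/def2-SVP in the gas phase goes with the longer O1-C7 distance at the transition state.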